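`C/[CH:5]=[C:6](/O)[N:8](O)[C:3](N)=O`

C3-C5 forms and N8-C3 breaks in this reaction: `C/[CH:5]=[C:6](/O)[N:8](O)[C:3](N)=O>>C[C@H:5]([C:3](N)=O)/[C:6](O)=[N:8]/O`. The steps classed with this one are steps that start from one molecule, taken from two public data sets and computed anew; they share one pattern of bonds with it: a carbon-carbon bond forms, a carbon-nitrogen bond breaks, a carbon-nitrogen single bond becomes a double bond and a carbon-carbon double bond becomes a single bond. Membership goes by the changing bonds and by which of them share an atom, not by what else the molecule bears; the largest member has 10 non-hydrogen atoms.

The starting material is an open chain with no ring in it. A methyl group sits on C5, which also carries one hydrogen and is double-bonded to C6. C6 carries a hydroxyl group and is single-bonded to N8. N8 has three neighbours: C6, C3 and the oxygen of a second hydroxyl group. C3 is a carbonyl carbon with an amino group on it, so N8, C3 and that amino group make up a urea unit. On the bench chemist's drawing, C3-C5 forms and joins the carbonyl carbon to the alkene carbon that holds the methyl group. N8-C3 breaks and takes the urea unit apart. N8-C6 rises to a double bond, and C6-C5 drops to a single bond. In the product, C5 bears a primary amide group through C3 and is drawn as a stereocentre, while N8 is double-bonded to C6 and has lost its link to the carbonyl carbon. At the saddle point, C3, C5, C6 and N8 form a ring of four atoms.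

The two barriers told here count from the minimum at the reactant end of the path; in this class one molecule passes through the saddle point; all at B3LYP-D3(BJ)/def2-SVP, geometries and harmonic frequencies too, as an ideal gas at 298.15 K and 1 atm. To reach a free energy of activation the electronic barrier is corrected for zero-point energy, for thermal enthalpy and, through minus the temperature times its change, for entropy. This step's barrier: 53.5 kcal/mol in electronic energy, 51.7 kcal/mol in free energy; the correction is -1.8 kcal/mol. 194 of this class's steps give a median correction of -1.7 kcal/mol; their middle four fifths span -3.4 kcal/mol to -0.6 kcal/mol; the step told here lies inside that range. With 1.7 kcal/mol taken off, the electronic barrier met the barrier in free energy within 1.7 kcal/mol in at least four of five counted steps; the same serves for a further step of the class. Checked on this step itself: 51.8 kcal/mol from the rule, 51.7 kcal/mol from the calculation, a distance of 0.1 kcal/mol, inside the margin.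

How often such an estimate holds was counted on some computed cases of the class; for further cases it may hold less often.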